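`c1cc(ccc1NC(=O)Nc1cc(c(cc1)Cl)C(F)(F)F)-c1c([c:5]c(cc1)OC[CH:7]=[CH2:9])C#N`

What does it cost the aryl radical centre C5 to bond to C7 of the allyl group in the same molecule? The step is drawn as `c1cc(ccc1NC(=O)Nc1cc(c(cc1)Cl)C(F)(F)F)-c1c([c:5]c(cc1)OC[CH:7]=[CH2:9])C#N>>c1cc(c(cc1NC(=O)Nc1ccc(-c2ccc3OC[C@H:7]([c:5]3c2C#N)[CH2:9])cc1)C(F)(F)F)Cl`. The drawing shows a five-membered ring closure by an aryl radical onto an allyl group.

In the reactant, the unpaired electron sits on ring carbon C5. This carbon stands between the ring carbon bearing the cyano group and the ring carbon bearing the ether oxygen. That oxygen carries a methylene group, which is joined to C7, and C7 is double-bonded to the terminal carbon C9. The next ring position beyond the cyano group carries an aryl ring with a urea link, and the urea leads to a third ring bearing chlorine and a trifluoromethyl group.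

Reading across the arrow, one bond forms, C7-C5, and none breaks. C9-C7 becomes a single bond. In the product, the radical centre stands on C9, and the ether oxygen and its methylene group belong to the new ring.

Two questions concern the geometry. How close do C5 and C7 come at the saddle point? What happens to the length of the alkene bond? The calculation yields C7-C5 measuring 2.34 Å at the saddle, beside a C7-C5 distance of 1.52 Å in the path's last minimum. The alkene bond appears as C9-C7 at 1.32 Å at the start of the path, C9-C7 at 1.34 Å in the transition structure and C9-C7 at 1.48 Å in the path's last minimum.

The remaining questions concern energy. For the numbers below, the scale is gas-phase free energy (298 K, 1 atm, low modes treated after Grimme), from the minimum on the reactant side. The origin of both energies and geometries is OrbMol v2, which is a neural network potential.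

How high is the step? The closure has a barrier of 1.7 kcal/mol. And what separates the product from the reactant? The calculation assigns the step a reaction energy of -34.1 kcal/mol between the path's two minima. One starting conformer lies behind the barrier. The potential approximates ωB97M-V with def2-TZVPD.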